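`CCC[N-:5]/[N+:6](C)=[N:3]/C.FC(F)(F)[C:1]#[CH:2]`

A propyl group sits on N5, which carries the formal negative charge of the chain of three nitrogens in `CCC[N-:5]/[N+:6](C)=[N:3]/C`. Its neighbour N6 bears a methyl group and the formal positive charge, and N3, at the other end of the chain, bears a second methyl group. In `FC(F)(F)[C:1]#[CH:2]` the trifluoromethyl group sits on C1, and C2 bears one hydrogen. N5 is joined to N6 by a single bond, N6 to N3 by a double bond, and C1 to C2 by a triple bond.

The step as drawn is `CCC[N-:5]/[N+:6](C)=[N:3]/C.FC(F)(F)[C:1]#[CH:2]>>CCC[N:5]1[N:6](C)[N:3](C)[CH:2]=[C:1]1C(F)(F)F`. As drawn, from left to right, this step is a 1,3-dipolar cycloaddition of an azimine to an alkyne.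

Which atoms of the two molecules meet? The two ends of the nitrogen chain each take one carbon of the alkyne. N3, with its methyl group, bonds to C2, the carbon with the hydrogen: N3-C2 forms. N5, with its propyl group, bonds to C1, the carbon with the trifluoromethyl group: N5-C1 forms. No bond breaks.

What happens to the multiple bonds already present? N3-N6 drops to a single bond. C1-C2, a triple bond in the alkyne, stands as a double bond in the product. The formal charges on N5 and N6 are gone from the drawn product.

What is new in the product? The structure `CCCN1C(C(F)(F)F)=CN(C)N1C` is a neutral five-membered ring of three nitrogens and two carbons. Each ring nitrogen now bears three single bonds, and the trifluoromethyl group and the hydrogen stand on the two carbons of the ring double bond.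

Gas phase, electronic energies, barriers from the separated molecules; the geometries come from B3LYP-D3(BJ)/def2-SVP. At B3LYP-D3(BJ)/def2-SVP this step's barrier is 7.3 kcal/mol, at B3LYP-D3(BJ)/def2-TZVP 11.8 kcal/mol: a move by +4.5 kcal/mol. The class's own record, 255 steps computed alike: a median move of +5.2 kcal/mol, eight of ten from +3.7 kcal/mol to +6.3 kcal/mol: this step lies inside that span. The barrier at B3LYP-D3(BJ)/def2-SVP with the class's median added came within 1.5 kcal/mol of the barrier at B3LYP-D3(BJ)/def2-TZVP in eight of ten or more of these steps: allow for as much on a next step of the class. This step's own sum, 12.5 kcal/mol, misses its barrier at B3LYP-D3(BJ)/def2-TZVP by 0.7 kcal/mol: within the allowance.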